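How close can a forecast made from the structures alone come to the barrier and to the forming bond of this step?

Let us begin with what the forecaster could see. It had the structures, the level, the medium and the list of bonds that change, and it had no number from the calculation. Here is the step as drawn: `C1CC2=C(/[N:1]=[N:8]/[c:9]3c4ccccc4c[cH:3][cH:6]3)CCCN2CC1.[CH3:2]>>c1cc2[C:9]([C@H:6]([CH:3]=Cc2cc1)[CH3:2])/[N:8]=[N:1]/C1=C2CCCCN2CCC1`. The drawing shows an addition of a small carbon radical to a ring carbon of a six-membered aromatic ring.

Read the drawing atom by atom. C9 is a ring carbon of the fused two-ring unit, and it carries the azo group through N8, with N8 double-bonded to N1. C6 is the neighbouring ring carbon, bearing one hydrogen, and C3 lies on its other side. C2 is the carbon of the methyl radical. One bond forms as drawn, C6-C2. In the product, C6 carries both the methyl group and its hydrogen, C3 is drawn in a double bond with the next ring carbon, and C9 is drawn as the radical centre.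

The forecaster reasoned that the attacked ring would give up its aromatic character while the fused benzene ring stayed intact. It reasoned that this should cost less than the same attack on a lone benzene ring. The forecaster expected the unpaired electron to spread through the azo group into the ring system beyond N1, and over C3 and the fused benzene ring. The forecaster argued that the adduct would be strongly delocalized and that the step would clearly release energy. Part of that stabilization should be felt at the transition state, and that should bring the barrier below that of plain naphthalene. A weak attraction between the fragments at long range might lower the electronic barrier slightly as well. The forecaster expected an early transition state with a long forming bond C6-C2 because the step should release energy.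

Now for the calculation. Counting starts at the separated molecules, in gas-phase electronic energy. The neural network potential OrbMol v2 gave both geometries and energies.

The calculation puts this step at a barrier of 4.2 kcal/mol. The blind forecast of 5.0 kcal/mol for the barrier came out 0.8 kcal/mol too high. The step as a whole comes with a -35.8 kcal/mol reaction energy, between the separate, relaxed molecules of the two sides. The path was followed from one starting conformer.

Next, the ring bonds around the attacked carbon. The optimised structures have C9-C6 measuring 1.37 Å in the path's first minimum and C6-C3 at 1.41 Å at the reactant end of the path. Beside these stand C9-C6 at 1.39 Å at the saddle and C6-C3 at 1.42 Å in the transition structure. Then come C9-C6 at 1.51 Å at the path's end and C6-C3 at 1.50 Å at the path's end.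

The azo link deserves the same look. Its two bonds appear as C9-N8 at 1.42 Å at the start of the path and N8-N1 at 1.25 Å at the reactant end. The computed geometries continue with C9-N8 measuring 1.40 Å at the transition state and N8-N1 at 1.26 Å in the transition structure. Then come C9-N8 at 1.30 Å at the end of the path and N8-N1 at 1.35 Å at the product end of the path.

That leaves the bond that forms. The computation yields C6-C2 at 1.54 Å in the path's last minimum and C6-C2 at 2.34 Å at the saddle. The forecast of 2.36 Å for C6-C2 turned out 0.02 Å too long. The potential imitates ωB97M-V/def2-TZVPD. The energy of the separated reactants was raised by four tenths of a kcal/mol, a correction fitted to DFT on similar steps.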